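The question is which bonds change in the step `N=[C:6](N)[NH2:1].C/[CH:5]=[CH:8]/C>>[H]/N=[C:6](/N)[CH:5](C)[CH:8](C)[NH2:1]` and how far its barrier is corrected. The ring of reacting atoms at the saddle point has four members, C5, C6, N1 and C8, and every bond of the step that changes lies in it. In this step, as in every member of its class, a carbon-carbon bond forms, a carbon-nitrogen bond forms, a carbon-nitrogen bond breaks and a carbon-carbon double bond becomes a single bond; the members are steps that start from two molecules, all from a public data set and recomputed here. For the class it counts which bonds change and which of them share an atom, nothing else in the molecules; no member has more than 10 non-hydrogen atoms.

One molecule is guanidine. Its carbon C6 carries three nitrogens: N1, an amino nitrogen with two hydrogens; a second amino nitrogen; and an imino nitrogen with one hydrogen, joined to C6 by the double bond. The other molecule is a trans butene. Its double bond is C8-C5, and C5 and C8 each bear one methyl group and one hydrogen, the two methyl groups standing on opposite sides of that bond as drawn. Two new bonds link the molecules: C5-C6 forms between the guanidine carbon and one alkene carbon, and C8-N1 forms between the other alkene carbon and the amino nitrogen. C6-N1 breaks, and C8-C5 drops to a single bond. The product is an open chain in which the two former alkene carbons stand between C6 and N1. C6 is now an amidine carbon bound to C5, and N1 is an amino group on C8.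

In this class two molecules meet at the saddle point; its barriers here are measured from the separated molecules, at B3LYP-D3(BJ)/def2-SVP, on that level's own geometries and harmonic frequencies, each gas ideal at 1 atm, 298.15 K. A free energy of activation holds more than the electronic barrier: the changes in zero-point energy and thermal enthalpy, and the entropy change times minus the temperature. The electronic barrier of this step, 59.9 kcal/mol, becomes 72.4 kcal/mol in free energy: the correction amounts to +12.5 kcal/mol. At the saddle point the two partners travel and tumble as one body; the free motion that is lost shows in the entropy term, +12.7 kcal/mol by itself. 210 of this class's steps give a median correction of +14.1 kcal/mol; their middle four fifths span +12.6 kcal/mol to +15.5 kcal/mol; the step told here lies under that range. Adding 14.1 kcal/mol to the electronic barrier of each of these steps gave the one in free energy to within 1.5 kcal/mol in at least four cases in five: the margin to keep. Here: 59.9 kcal/mol plus 14.1 kcal/mol makes 74.0 kcal/mol, against 72.4 kcal/mol computed: 1.6 kcal/mol apart, outside the margin.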